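Which bonds have to be made, and which broken, between which atoms, in `C=C[N:6]=[N+:7]=[N-:3].N#Cc1cccc([C:8]#[CH:4])c1>>C=C[n:6]1[n:7][n:3][cH:4][c:8]1-c1cccc(C#N)c1`?

As drawn, from left to right, this step is a 1,3-dipolar cycloaddition of an azide to an alkyne.

Two bonds have to be made, N6-C8 and N3-C4, and each new bond joins a nitrogen of one molecule to a carbon of the other. As drawn, no bond has to be broken outright; what the drawing changes instead is how three existing bonds are written, and we will come to those once both molecules are in view.

Take the left side. One molecule is vinyl azide, a chain of three nitrogens joined to a vinyl group through N6. N7 stands in the middle of the chain with a formal positive charge, and N3 stands at its end with a formal negative charge. The other molecule is a benzene ring that carries a cyano group and an ethynyl group in a meta relationship. In that ethynyl group, C8 is the alkyne carbon joined to the benzene ring, and C4 is the terminal alkyne carbon, which carries a hydrogen.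

The right side is one molecule, a triazole. Its five-membered ring holds three nitrogens and two carbons. C8-C4, drawn triple in the alkyne, and N6-N7 and N7-N3, drawn double in the azide, all stand as aromatic ring bonds in the product, which carries no formal charges. In the product, N6 bears the vinyl group and the neighbouring C8 bears the cyanophenyl ring, while C4 bears the hydrogen and N3 bears no substituent.

The comparison is of electronic energies in the gas phase; the two levels differ in how the energy is computed, not in the structures: the geometries are those of B3LYP-D3(BJ)/def2-SVP; by reaction energy is meant the difference between the separate, relaxed molecules of the two sides. From B3LYP/def2-SVP to B3LYP-D3(BJ)/def2-SVP this step's reaction energy goes from -63.0 kcal/mol to -69.7 kcal/mol, a shift of -6.7 kcal/mol. Within the class, over 427 counted steps, the shift has its median at -6.7 kcal/mol; -8.2 kcal/mol to -5.3 kcal/mol holds eight of ten; among those counted, this step lies inside that span. For a further step of this class, take 6.7 kcal/mol off its reaction energy at B3LYP/def2-SVP to estimate the one at B3LYP-D3(BJ)/def2-SVP, allowing 1.5 kcal/mol, that span's farthest reach from its median; the margin is on the shift between the two levels alone, not on how accurate either level is. Worked on this step, -63.0 kcal/mol less 6.7 kcal/mol makes -69.7 kcal/mol: the value at B3LYP-D3(BJ)/def2-SVP, to the tenth.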